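Both starting molecules, `[CH:11]1=[CH:10][CH:4](c2ccncc2)[CH:5]=[CH:1][CH2:3]1` and `Fc1c(F)c(F)c([CH:4]2[CH:10]=[CH:11][CH2:3][CH:1]=[CH:5]2)c(F)c1F`, are six-membered carbon rings with two saturated ring carbons, C4 and C3, set apart by C10 and C11 on one side and by C5 and C1 on the other. C4 carries H4 and the varied group, a 4-pyridyl group in the one molecule and a pentafluorophenyl group in the other. C3 carries H3 and one further hydrogen. In the reaction H4-H3 forms, while H4-C4 and C3-H3 break, and the ring ends as a benzene ring carrying the group: `c1ccc(-c2ccncc2)cc1` and `Fc1c(F)c(F)c(-c2ccccc2)c(F)c1F`, each with dihydrogen. The varied group therefore stands directly on an atom that gives up a bond to hydrogen.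

What would such a group do to the barrier? The forecaster reasoned that a group pulling electron density through the bonds would make C4 readier to shed H4. The forecaster judged the pentafluorophenyl group the stronger puller of the two. It also expected a twist of that group to raise the starting energy of its reactant. The 4-pyridyl group was expected to conjugate with the forming ring, but it thought that gain weak. The forecaster concluded that the pentafluorophenyl member would have the lower barrier, and it guessed a size for the gap.

Barriers are counted from the reactant at its lowest located minimum; unless something else is named they are given in electronic energy, in the gas phase, at ωB97M-V/def2-TZVP//B3LYP-D3(BJ)/def2-SVP. The blind forecast that the pentafluorophenyl member would have the lower barrier does not hold: the barrier in electronic energy above the reactant at its lowest located minimum at ωB97M-V/def2-TZVP//B3LYP-D3(BJ)/def2-SVP in the gas phase for the pentafluorophenyl member, 49.8 kcal/mol, is higher than that for the 4-pyridyl member, 48.7 kcal/mol. Put as a difference, the barrier in electronic energy above the reactant at its lowest located minimum at ωB97M-V/def2-TZVP//B3LYP-D3(BJ)/def2-SVP in the gas phase of the pentafluorophenyl member lies 1.1 kcal/mol above that of the 4-pyridyl member. The gap itself: the blind forecast of 1.5 kcal/mol for the gap by which the pentafluorophenyl member would lie below the other, both barriers taken in electronic energy above the reactant at its lowest located minimum at ωB97M-V/def2-TZVP//B3LYP-D3(BJ)/def2-SVP in the gas phase, came out 2.6 kcal/mol too large.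

What do the two transition states look like? The group stands on C4. The next bond to ask about is H4-C4, with C3-H3 on the opposite carbon beside it. For these two lengths, C3-H3 at the transition state of the 4-pyridyl member, 1.46 Å, is shorter than H4-C4, 1.50 Å. On the other ring, H4-C4 at the transition state of the pentafluorophenyl member, 1.50 Å, and C3-H3, 1.47 Å, are about the same.

The bond orders are of Wiberg's kind, in the IAO basis, at B3LYP-D3(BJ)/def2-SVP. How far has each breaking bond come? H4-C4 and C3-H3 are about equally far along at the transition state of the 4-pyridyl member, and H4-C4 and C3-H3 are about equally far along at the transition state of the pentafluorophenyl member. Along the path, the transition state is central in both members.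

The new bond H4-H3 now joins the two breaking ones. Set side by side, the two members are about the same in the H4-H3 distance, the H4-C4 distance, the C3-H3 distance, the share of its change in bond order that H4-H3 has made, the share of its change in bond order that H4-C4 has made and the share of its change in bond order that C3-H3 has made, all at the transition state.

Where does the step end? The reaction energy in electronic energy between the separate, relaxed molecules of the two sides at ωB97M-V/def2-TZVP//B3LYP-D3(BJ)/def2-SVP in the gas phase for the 4-pyridyl member, -1.7 kcal/mol, is lower than that for the pentafluorophenyl member, -0.5 kcal/mol.

Read with the method that produced the geometries, the barrier in electronic energy above the reactant at its lowest located minimum at B3LYP-D3(BJ)/def2-SVP in the gas phase for the 4-pyridyl member, 45.3 kcal/mol, and that for the pentafluorophenyl member, 46.3 kcal/mol, are about the same.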